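`Cn1[cH:5][n:6][n:3][c:2]1C`

One bond has to be made in this step: C2-C5 forms across the five-membered ring of `Cn1[cH:5][n:6][n:3][c:2]1C`. None of the bonds drawn in the reactant is broken outright. In the drawn structures C2-N3 drops to a single bond, C5-N6 drops to a single bond, and N3-N6 rises to a double bond. The whole change reads `Cn1[cH:5][n:6][n:3][c:2]1C>>CN1[CH:5]2[N:6]=[N:3][C:2]12C`.

What the drawings show of the product `CN1[CH:5]2[N:6]=[N:3][C:2]12C` is a bicyclic skeleton. C2 and C5 are both bonded to the methyl-bearing ring nitrogen in the reactant, so the new bond closes a three-membered ring with that nitrogen, and the same bond closes a four-membered ring through N3 and N6. C2 keeps its methyl group and C5 keeps its hydrogen. At the saddle point the reacting atoms C2 and C5 form a ring of three atoms with the methyl-bearing nitrogen, a spectator, while the changing bonds make up the four-membered ring through N3 and N6.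

The saddle point and the minima on both sides were optimised at B3LYP-D3(BJ)/def2-SVP in the gas phase; every other level discussed below is a single point on those geometries. Three questions are open. How high is the barrier for joining C2 to C5? What reaction energy separates the two minima? And by how much does the barrier move when the level is changed while the geometries are kept?

A convention is needed here: barriers are counted from the minimum at the reactant end of the path; unless something else is named they are given in electronic energy, in the gas phase, at B3LYP-D3(BJ)/def2-SVP. For the barrier, the calculation gives a barrier in electronic energy above the minimum at the reactant end of the path at B3LYP-D3(BJ)/def2-SVP in the gas phase that comes to 119.1 kcal/mol. With the same basis set, the next level yields a barrier in electronic energy above the minimum at the reactant end of the path at B3LYP/def2-SVP//B3LYP-D3(BJ)/def2-SVP in the gas phase that comes to 118.9 kcal/mol. The first of the two triple-zeta levels gives a barrier in electronic energy above the minimum at the reactant end of the path at M06-2X/def2-TZVP//B3LYP-D3(BJ)/def2-SVP in the gas phase that comes to 116.8 kcal/mol. The second returns a barrier in electronic energy above the minimum at the reactant end of the path at ωB97M-V/def2-TZVP//B3LYP-D3(BJ)/def2-SVP in the gas phase that comes to 114.1 kcal/mol.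

The reaction energies are taken in the same order of levels. At the geometry's own level the calculation gives a reaction energy of 92.3 kcal/mol in electronic energy between the minima at the two ends of the path at B3LYP-D3(BJ)/def2-SVP in the gas phase. The next single point yields a reaction energy of 92.1 kcal/mol in electronic energy between the minima at the two ends of the path at B3LYP/def2-SVP//B3LYP-D3(BJ)/def2-SVP in the gas phase. Then comes a reaction energy of 86.7 kcal/mol in electronic energy between the minima at the two ends of the path at M06-2X/def2-TZVP//B3LYP-D3(BJ)/def2-SVP in the gas phase. The fourth value obtained is a reaction energy of 85.3 kcal/mol in electronic energy between the minima at the two ends of the path at ωB97M-V/def2-TZVP//B3LYP-D3(BJ)/def2-SVP in the gas phase.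

There remain the shifts of the barrier against the geometry's own level, which apply to these levels and this one saddle point only. In electronic energy in the gas phase, the change from B3LYP-D3(BJ)/def2-SVP to B3LYP/def2-SVP//B3LYP-D3(BJ)/def2-SVP moves the barrier, counted from the minimum at the reactant end of the path, by 0.2 kcal/mol, which counts as about the same. In electronic energy in the gas phase, the change from B3LYP-D3(BJ)/def2-SVP to M06-2X/def2-TZVP//B3LYP-D3(BJ)/def2-SVP lowers the barrier, counted from the minimum at the reactant end of the path, by 2.3 kcal/mol. In electronic energy in the gas phase, the change from B3LYP-D3(BJ)/def2-SVP to ωB97M-V/def2-TZVP//B3LYP-D3(BJ)/def2-SVP lowers the barrier, counted from the minimum at the reactant end of the path, by 5.0 kcal/mol.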